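We begin at the reactant end of the path, with the two molecules as drawn: `c1ccc([C:2]#[N+:9][S-:6])cc1.FC(F)(F)OC[C:1]#[CH:3]>>FC(F)(F)OC[c:1]1[s:6][n:9][c:2](-c2ccccc2)[cH:3]1`. Let us stay with the structures for a while. On the left stands `[S-:6][N+:9]#[C:2]c1ccccc1`: a phenyl ring on C2, C2 triple-bonded to N9, and N9 bonded to S6, with the formal plus on N9 and the formal minus on S6. Its partner is `[CH:3]#[C:1]COC(F)(F)F`, a terminal alkyne. C3 carries the hydrogen, and C1 carries a methylene group that bears the trifluoromethoxy group. As drawn, from left to right, this step is a 1,3-dipolar cycloaddition of a nitrile sulfide to an alkyne.

On the right stands `FC(F)(F)OC[c:1]1[cH:3][c:2](-c2ccccc2)[n:9][s:6]1`, which holds a five-membered ring. We read round that ring by its labels: S6 is joined to N9, N9 to C2, C2 to C3, C3 to C1, and C1 back to S6. The phenyl ring stays on C2, the methylene group stays on C1, and C3 keeps its hydrogen. Two bonds form, C2-C3 and S6-C1, and each joins an atom of one molecule to an atom of the other. C2-N9 and C3-C1 are drawn triple on the left, and on the right both stand inside the ring.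

Now we fix our terms for the board. The setting, unless another is named: electronic energy, B3LYP-D3(BJ)/def2-SVP, the gas phase, with a barrier measured from the complex of the two partners. Alongside that, by bond order is meant the Wiberg bond order in the IAO basis, by charge the IAO charge.

Where on the path does the transition state lie? The transition state lies at 22% of the stretch of the path in which the bonds change. And how high does it stand? The calculation gives a 13.9 kcal/mol barrier in electronic energy above the complex of the two partners at B3LYP-D3(BJ)/def2-SVP in the gas phase. Beside it we write a 15.5 kcal/mol barrier in electronic energy above the complex of the two partners at ωB97M-V/def2-TZVP//B3LYP-D3(BJ)/def2-SVP in the gas phase. How far have the two forming bonds come at the transition state? At the transition state the two forming bonds stand, on average, at 18% of their change in bond order; under 40% counts as early and over 60% as late, so it is early; the per cent of the stretch measures something else, the place on the way. The path runs in one stage.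

Let us put our finger on C2 and C3, and on S6 and C1, and walk along the path. 25% of the way along the stretch of the path in which the bonds change, the electronic energy at B3LYP-D3(BJ)/def2-SVP in the gas phase lies 13.8 kcal/mol above the complex of the two partners; C2-C3 measures 2.21 Å (bond order 0.29), S6-C1 measures 2.76 Å (0.23).

The atoms to watch remain C2, C3, S6 and C1. 97% of the way along that stretch, the energy lies at -55.5 kcal/mol; C2-C3 measures 1.47 Å (bond order 1.18), S6-C1 measures 1.86 Å (1.08).

From the point at 97% of that stretch the energy has 16.0 kcal/mol yet to fall to the minimum at the product end of the path. The whole step has a reaction energy of -71.5 kcal/mol in electronic energy between the minima at the two ends of the path at B3LYP-D3(BJ)/def2-SVP in the gas phase. B3LYP-D3(BJ)/def2-SVP puts this step's reaction energy too high: on the same geometries ωB97M-V/def2-TZVP gives -79.6 kcal/mol.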